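How far along its path does the saddle point of this step lie, how does that go with the reaction energy, and does this step go with its class?

The ring of atoms in which the bonds change can be read from `Cl[C:1]#[N+:5][N-:2]c1ccccc1.[CH2:4]=[CH2:3]>>Cl[C:1]1=[N:5][N:2](c2ccccc2)[CH2:3][CH2:4]1`: at the saddle point the reacting atoms C1, N5, N2, C3 and C4 form a ring of five. As drawn, from left to right, this step is a 1,3-dipolar cycloaddition of a nitrile imine to an alkene.

The nitrile imine is `Cl[C:1]#[N+:5][N-:2]c1ccccc1`. Its chain of reacting atoms runs C1, N5, N2. C1 carries a chlorine atom and is joined to N5 by a triple bond. N5 bears a formal positive charge, and its neighbour N2 bears a formal negative charge. N2 carries a phenyl group, attached through one carbon of that group's ring. The alkene is `[CH2:4]=[CH2:3]`: two methylene ends, C3 and C4, are joined by a double bond, and each carries two hydrogens and no other group. The two ends are alike as drawn, so the labels C3 and C4 serve to mark which end meets which atom of the chain.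

The product is `Cl[C:1]1=[N:5][N:2](c2ccccc2)[CH2:3][CH2:4]1`. Two bonds form in this step. C1-C4 is a new bond, and it joins the carbon bearing chlorine to one methylene end. N2-C3 is the other new bond, and it joins the nitrogen bearing the phenyl group to the other methylene end. With these two bonds a ring closes through C1, N5, N2, C3 and C4. As drawn, C1-N5 drops to a double bond and C4-C3 drops to a single bond. The product shows N5 and N2 joined by a single line, and neither of these atoms bears a formal charge there.

The groups stay where they were. In the product C1 is bonded to chlorine, N5 and C4, while N2 is bonded to N5, C3 and the phenyl group. N5 carries no group on either side of the arrow. C3 and C4 remain methylene carbons. The reacting atoms that bear a group other than hydrogen are thus C1, with its chlorine, and N2, with its phenyl group.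

How far a bond has come means the share that it has made of its change in Wiberg bond order between the path's two ends; energies are electronic, at B3LYP-D3(BJ)/def2-SVP, in the gas phase, counted from the complex of the two partners. 2.8 kcal/mol is the barrier, -68.5 kcal/mol the reaction energy. The saddle point in numbers: C1-C4 2.42 Å (bond order 0.20) and N2-C3 2.54 Å (bond order 0.15). On the mean the two forming bonds have come 17% of their way at the saddle point; the 273 steps of its class computed alike show a median of 23%, eight of ten between 19% and 26%: this step lies under the lower end of that span. Cut in two at their median reaction energy, -56.0 kcal/mol, these steps part so: the more downhill half has its saddle points at a median of 22%, the other half at 25%: in this class the bonds have come less far at the saddle points of the more downhill steps; this step is of the more downhill half. Three classes computed alike, in the order of their median reaction energies, each with that median and with the median of how far the bonds have come at its saddle points: this step's class, 273 steps: -56.0 kcal/mol, 23%; a 1,3-dipolar cycloaddition of a nitrone to an alkene, 415 steps: -20.9 kcal/mol, 39%; a cheletropic loss of carbon monoxide from a cyclic ketone to a diene, 333 steps: +28.4 kcal/mol, 58%. In this step's class the bonds have come within 4 points of the class's median in eight of ten or more of the steps: so much to allow for on a next step of the class; less far the more downhill that next step is.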